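The forecaster could see the two drawn structures, the bonds that change, the method and the medium. It could see no energy, no distance and no bond order from the calculation. The starting material is `N/C=C(/O)CC(=O)O`, an open chain, and the product is `N[C@@H]1O[C@]2(O)C[C@]12O`, a bicycle. With labels on the reacting atoms the step is `N/[CH:8]=[C:6](/O)C[C:4](O)=[O:5]>>N[C@@H:8]1[O:5][C@:4]2(O)C[C@@:6]21O`.

The drawings already say a good deal. C8 carries the amino group and is doubly bonded to C6, which carries a hydroxyl group. One methylene links C6 to C4, the carbon of the acid group, and O5 is the doubly bonded oxygen on C4. In the product C4-C6 forms, which closes a ring of three carbons through the methylene. C8-O5 forms as well, and that closes a ring of four atoms made of C4, O5, C8 and C6. C6-C8 drops to a single bond, and C4-O5 drops to a single bond. The two small rings share the C4-C6 edge.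

From this the forecaster reasoned as follows. It thought that a thermal addition of one double bond across another in a single move should be costly. It reasoned that closing two small rings at once would place the product high above the starting material. It expected no help from a surrounding medium for any separation of charge. On that reasoning it guessed a high barrier, and it expected a transition state that would look like the product. For the lengths, the forecaster argued that the amino group on C8 should make C6 the attacking carbon. It mistakenly thought that the hydroxyl group on C6 would add to that, though this group in fact pushes π electrons toward C8, and it thought that C4 would be the carbon open to attack. It therefore expected the carbon-carbon contact to be the tighter of the two, and it expected the carbon-oxygen contact to remain clearly stretched.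

Now to what the calculation gives, geometry first. The saddle point shows 1.65 Å for C4-C6 and 2.17 Å for C8-O5 at the transition state. For scale, the finished bicycle has a C4-C6 distance of 1.51 Å at the product end of the path and a C8-O5 distance of 1.49 Å. A word on the bookkeeping of bonding: the bond orders are of Wiberg's kind, in the IAO basis and the charges are IAO charges, at B3LYP-D3(BJ)/def2-SVP. By that measure, the bond order of C4-C6 at the transition state, 0.62, is larger than that of C8-O5, 0.23. The two old double bonds can be read the same way, and the calculation gives a bond order of 1.08 for C6-C8 at the transition state and a bond order of 1.21 for C4-O5. Counted as progress, C4-C6 has covered 70% of the way to its product bond order, while C8-O5 has covered 27% of the way to its product bond order. For the pair, the two forming bonds have made 48% of their change in bond order on average. On the course of the path, the path runs in one stage.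

The charges tell where the electrons sit on the way. The calculation has O5 with a charge of -0.47 e at the reactant end of the path and C8 with a charge of -0.07 e. At the saddle point it has O5 with a charge of -0.67 e at the transition state and C8 with a charge of 0.15 e.

Then the cost. As a convention, energies are given in electronic energy at M06-2X/def2-TZVP//B3LYP-D3(BJ)/def2-SVP in the gas phase, unless something else is named, and a barrier is counted from the minimum at the reactant end of the path. The calculation gives a barrier of 74.6 kcal/mol in electronic energy above the minimum at the reactant end of the path at M06-2X/def2-TZVP//B3LYP-D3(BJ)/def2-SVP in the gas phase. The choice of functional can be checked on the same structure: on this one geometry the barrier in electronic energy above the minimum at the reactant end of the path in the gas phase comes to 74.7 kcal/mol at B3LYP-D3(BJ)/def2-SVP, 73.5 kcal/mol at ωB97M-V/def2-TZVP and 74.6 kcal/mol at M06-2X/def2-TZVP. For the bicycle itself the calculation gives a reaction energy of 45.7 kcal/mol in electronic energy between the minima at the two ends of the path at M06-2X/def2-TZVP//B3LYP-D3(BJ)/def2-SVP in the gas phase.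

That leaves the four guesses, one at a time. On the carbon-carbon contact, the blind forecast of 2.02 Å for C4-C6 at the transition state came out 0.37 Å too long. On the carbon-oxygen contact, the forecast of 2.28 Å for C8-O5 came out 0.11 Å too long, which counts as a hit. On the place of the saddle point along the path, the blind forecast that the transition state would be late does not hold: this is a central transition state. On the height of the climb, the blind forecast of 46.0 kcal/mol for the barrier in electronic energy above the minimum at the reactant end of the path at M06-2X/def2-TZVP//B3LYP-D3(BJ)/def2-SVP in the gas phase came out 28.6 kcal/mol too low.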